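The bonds to be made and broken stand in the drawn reaction `C[C@H:9]1[CH:6]=[C:5](c2ccc(Br)cc2)[CH2:7][S:1]1(=O)=O>>C/[CH:9]=[CH:6]\[C:5](c1ccc(Br)cc1)=[CH2:7].O=[S:1]=O`. As drawn, from left to right, this step is a cheletropic loss of sulfur dioxide from a 3-sulfolene to a diene. Two bonds break, C9-S1 and C7-S1, and both end at the same sulfur. No pair of atoms that is unbonded on the left is bonded on the right. The reactant is a five-membered cyclic sulfone whose ring holds one sulfur and four carbons. In it, S1 carries two oxygens and links C9 and C7. C9 is a stereocentre: it bears a methyl group and one hydrogen and is joined to C6. C6 bears one hydrogen and is doubly bonded to C5. C5 carries a para-bromophenyl group and is singly bonded to C7, a methylene carbon. On the right stand two separate molecules. One is sulfur dioxide, a three-atom molecule with S1 at its centre. The other is an open-chain diene whose four-carbon backbone runs C9, C6, C5, C7. C9-C6 rises to a double bond, and C5-C7 rises to a double bond. C6-C5 drops to a single bond. The double bond at C9 is drawn cis, with the methyl group on C9 and C5 on C6 standing on the same side. C7 is the terminal methylene of the diene, and C9 is a stereocentre no longer. By reaction energy is meant the difference between the separate, relaxed molecules of the two sides; one set of geometries, optimised at B3LYP-D3(BJ)/def2-SVP, serves both levels; all energies are electronic energies in the gas phase. At B3LYP/def2-SVP this step's reaction energy is 6.3 kcal/mol; at B3LYP-D3(BJ)/def2-SVP it is 12.3 kcal/mol: a shift of +6.0 kcal/mol. For this class (493 counted steps), the shift has a median of +7.6 kcal/mol, eight of ten from +6.3 kcal/mol to +10.1 kcal/mol; this step, one of those counted, lies under that span. Given a further step of the class, add 7.6 kcal/mol to its reaction energy at B3LYP/def2-SVP to estimate the one at B3LYP-D3(BJ)/def2-SVP, usually to within 2.5 kcal/mol (how far that span reaches from its median); that margin is on the change of level alone. Applied to this step, the rule turns 6.3 kcal/mol into 13.9 kcal/mol (plus 7.6 kcal/mol), where B3LYP-D3(BJ)/def2-SVP gives 12.3 kcal/mol; the two values lie 1.6 kcal/mol apart, inside the margin; a step beyond the span's end nearer the median can still lie inside the margin, which is the span's longer side.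

How often such an estimate holds was counted on some computed cases of the class; for further cases it may hold less often.

B3LYP-D3(BJ)/def2-SVP puts this step's reaction energy too low: on the same geometries ωB97M-V/def2-TZVP gives +20.4 kcal/mol.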